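`C[C:7](C)=[CH:4]/[C:1](N)=[CH:9]/N`

The bonds to be made and shifted lie among C7, C9, C1 and C4 in `C[C:7](C)=[CH:4]/[C:1](N)=[CH:9]/N>>C[C:7]1(C)[CH:4]=[C:1](N)[CH:9]1N`. The class of this step gathers steps that start from one molecule, drawn from a public data set and recomputed alike, in each of which, as here, a carbon-carbon bond forms, a carbon-carbon single bond becomes a double bond and two carbon-carbon double bonds become single bonds. Of a structure only the changing bonds, and which of them have an atom in common, decide on membership; 10 non-hydrogen atoms is the largest member's size. The reactant is an open-chain diene whose backbone runs C7, C4, C1, C9. C7 carries two methyl groups and is double-bonded to C4, which carries one hydrogen. C4 is singly bonded to C1. C1 carries an amino group and is double-bonded to C9, and C9 carries one hydrogen and a second amino group. The two nitrogens therefore stand on neighbouring carbons, C1 and C9, and both are plain amino groups. The two ends of the backbone, C7 and C9, share no bond in the reactant. The new bond is C7-C9, which joins those ends. C1-C9 drops to a single bond, C7-C4 drops to a single bond, and C1-C4 rises to a double bond. The product is a cyclobutene, a ring of four carbons. In it C7 is a saturated ring carbon bearing two methyl groups, and C9 is a saturated ring carbon bearing an amino group and a hydrogen. On the ring's double bond, C1 bears an amino group and C4 a hydrogen. On geometries from B3LYP-D3(BJ)/def2-SVP throughout: electronic energies in the gas phase, with barriers from the minimum at the reactant end of the path. From B3LYP-D3(BJ)/def2-SVP to ωB97M-V/def2-TZVP this step's barrier goes from 35.2 kcal/mol to 36.8 kcal/mol: by +1.6 kcal/mol. In its class, 388 steps computed alike, the same change comes to +1.2 kcal/mol in the median and to between -0.1 kcal/mol and +2.5 kcal/mol in eight of ten: this step lies inside that span. The class's median move, +1.2 kcal/mol, is smaller than the allowance, so it is the allowance that counts; for a next step of this class computed alike, add the class's median to its barrier at B3LYP-D3(BJ)/def2-SVP and allow 1.3 kcal/mol either way for the barrier at ωB97M-V/def2-TZVP: of the steps counted, eight of ten or more bear that out. Left as it stands, this step's 35.2 kcal/mol at B3LYP-D3(BJ)/def2-SVP lies 1.6 kcal/mol from its barrier at ωB97M-V/def2-TZVP; with the median added the sum reads 36.4 kcal/mol and misses by 0.4 kcal/mol: within the allowance. The 388 steps counted include this step.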